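Start with the ring of five atoms in which the bonds change, and read it off the reaction as drawn: `Fc1c(F)c(F)c([N:5]=[N+:4]=[N-:2])c(F)c1F.C[C:1]([N+](=O)[O-])=[CH2:3]>>C[C@@:1]1([N+](=O)[O-])[N:2]=[N:4][N:5](c2c(F)c(F)c(F)c(F)c2F)[CH2:3]1`. The step drawn here, read from left to right, is a 1,3-dipolar cycloaddition of an azide to an alkene.

What do you have on the left? Two molecules. The first is an azide, a chain of three nitrogens, N5, N4 and N2, with a plus charge drawn on N4 and a minus charge on N2. The second is a nitroalkene, whose carbon-carbon double bond joins C1 and C3. And on the right? You have one molecule, built on a five-membered triazoline ring. Check the atoms and you will see that nothing leaves: every atom of the two molecules stands in the product.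

Which bonds are new? There are two, N5-C3 and N2-C1. Which bonds are gone? None is lost outright in the drawing, but look closely: C3-C1 drops to a single bond, and N5-N4 drops to a single bond. The charges drawn on N4 and N2 are absent from the right side.

What sits at the reacting atoms? N5 carries a pentafluorophenyl ring, with a fluorine on each of five ring carbons and N5 on the sixth. C1 carries a nitro group and a methyl group. C3 is a methylene end with its two hydrogens. N2 and N4 carry no group at all. In the product, C1 is a stereocentre, drawn as one of two mirror forms.

The class is one in which two molecules become one; each reaction energy is the difference between the separate, relaxed molecules of the two sides: what the product side has, less what the reactant side has; geometries, harmonic frequencies and energies are all computed at B3LYP-D3(BJ)/def2-SVP in the gas phase. The correction of this step is +3.6 kcal/mol: its reaction energy is -25.2 kcal/mol in electronic energy and -21.6 kcal/mol with zero-point energy. Every vibration keeps some energy even at absolute zero, its zero-point energy; where two molecules join, part of their translation and rotation turns into new vibrations, which add to the product side's zero-point energy. Over all 22,029 computed steps in which two molecules become one, whatever their class, none larger than 28 non-hydrogen atoms, the median of the corrections is +4.5 kcal/mol and four in five fall between +3.4 kcal/mol and +5.6 kcal/mol; for a step whose class is not counted, that gives: electronic reaction energy plus 4.5 kcal/mol, margin 1.1 kcal/mol. That margin comes from the classes counted, most of them cycloadditions, and holds less often outside them. For the 636 steps counted in this class alone the correction has a median of +4.0 kcal/mol and spans +3.6 kcal/mol to +4.5 kcal/mol in four cases of five; the step told here stands at the lower end of that range. With the class known, add 4.0 kcal/mol to a further step's electronic reaction energy to get the one with zero-point energy, with a margin of 0.5 kcal/mol (how far that range reaches from its median); the margins told here describe the correction's spread, not the reaction energy's accuracy. The coarser rule, worked on this step, gives -20.7 kcal/mol where the calculation has -21.6 kcal/mol: 0.9 kcal/mol apart, inside the coarser rule's margin of 1.1 kcal/mol. With the class known, -25.2 kcal/mol plus 4.0 kcal/mol comes to -21.2 kcal/mol, which leaves 0.4 kcal/mol to the computed -21.6 kcal/mol, inside the class's margin of 0.5 kcal/mol; of the two the class's rule lands nearer.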